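The two reactants are `C=C=N`, with labels `N=[C:8]=[CH2:6]`, and `CCO`, with labels `[CH3:9][CH2:4][OH:1]`. In the first molecule the central carbon C8 carries a nitrogen on one side and the terminal methylene carbon C6 on the other. In the second molecule the hydroxyl oxygen O1 sits on the methylene carbon C4, and C4 is joined to the methyl carbon C9, one of whose hydrogens is H9. The products are `[CH2:9]=[CH2:4]` and `[H]/N=[C:8](/[CH3:6])[OH:1]`. Reading the two sides against each other gives the bonds that must change. C8-O1 forms and C6-H9 forms. O1-C4 breaks and H9-C9 breaks. C9-C4 rises to a double bond, and C6-C8 drops to a single bond. The reacting atoms O1, C4, C9, H9, C6 and C8 close a ring of six atoms at the transition state.

From the structures alone a forecaster reasoned as follows. The forecaster thought that the oxygen could reach the central carbon with ease. It reasoned that the bond between C8 and O1 would therefore run in front, and that the loss of the hydrogen from C9 would come only once the oxygen was bound to C8. The forecaster pictured a path in two parts through a single saddle point, an opening attack by oxygen that would give way to a second part with hydrogen transfer and cleavage of the carbon-oxygen bond of the alcohol. The forecaster argued that this carbon-oxygen bond should be largely severed at the saddle point while the overall energy change should be small, so the saddle point should sit in the middle of the path. The barrier was expected to be very high, since the forecaster judged that breaking a carbon-oxygen bond at a saturated carbon and a carbon-hydrogen bond of a plain methyl group in one event would be costly.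

Two conventions come next. In what follows, by bond order is meant the Wiberg bond order in the IAO basis, by charge the IAO charge. As for the energies, energies are given in electronic energy at B3LYP-D3(BJ)/def2-SVP in the gas phase, unless something else is named, and a barrier is counted from the complex of the two partners.

The place to look at the start of the path is the contact between oxygen and the central carbon, set against the three other bonds of the ring: 27% into the stretch of the path in which the bonds change, the electronic energy at B3LYP-D3(BJ)/def2-SVP in the gas phase stands at 38.5 kcal/mol above the complex of the two partners; C6-H9 is 2.18 Å long (bond order 0.03), C8-O1 is 1.73 Å long (0.42), H9-C9 is 1.10 Å long (0.91), O1-C4 is 1.52 Å long (0.87). What to look at next is the bond from O1 to C4 and the position of H9 between its two carbons. Beyond the top of the profile, 74% into that stretch the energy stands at 50.9 kcal/mol; C6-H9 is 1.70 Å long (bond order 0.33), C8-O1 is 1.43 Å long (0.90), H9-C9 is 1.30 Å long (0.57), O1-C4 is 2.03 Å long (0.26).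

Where does the saddle point stand between these two points? In the calculation, the transition state lies at 60% of the stretch of the path in which the bonds change. On its position, the blind forecast that the transition state would be central holds: judged by how far the bond changes have come, the transition state is central. Among the heavy-atom bonds, along the path C8-O1 changes before O1-C4, and along the path H9-C9 lags behind O1-C4. For the hydrogen itself, along the path H9-C9 and C6-H9 change together. Concerning the sequence, the blind forecast that C8-O1 would change before H9-C9 along the path holds: along the path H9-C9 lags behind C8-O1. The forecast that the path would run in two stages does not hold: along the path the bonds change in one stage.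

How high is the top? The computed profile has a barrier of 54.3 kcal/mol in electronic energy above the complex of the two partners at B3LYP-D3(BJ)/def2-SVP in the gas phase. A single-point energy on the same geometries yields a barrier of 59.2 kcal/mol in electronic energy above the complex of the two partners at ωB97M-V/def2-TZVP//B3LYP-D3(BJ)/def2-SVP in the gas phase. For the height, the blind forecast of 58.0 kcal/mol for the barrier in electronic energy above the complex of the two partners at B3LYP-D3(BJ)/def2-SVP in the gas phase lies 3.7 kcal/mol over the calculated value.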